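`O=[C:8]=[CH:7]Cl.FC(F)(F)[CH:1]=[O:9]>>O=[C:8]1[C@H:7](Cl)[C@@H:1](C(F)(F)F)[O:9]1`

`O=[C:8]=[CH:7]Cl.C[CH:1]=[O:9]>>C[C@H:1]1[C@H:7](Cl)[C:8](=O)[O:9]1`

As drawn, from left to right, either reaction is a [2+2] cycloaddition of a ketene with a carbonyl compound to a beta-lactone.

One swap separates the two drawings, and it's the group on C1: the trifluoromethyl member has a trifluoromethyl group there, the methyl member a methyl group. Note to self on the partners. Both members use the same ketene, chloroketene. C8 is its central carbon, double-bonded to its own oxygen and to C7, and C7 carries a chlorine and one hydrogen. The other partner is an aldehyde: trifluoroacetaldehyde in the trifluoromethyl member, acetaldehyde in the methyl member. In each, C1 is the aldehyde carbon, double-bonded to O9 and carrying one hydrogen plus the swapped group.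

The bond changes are the same for both members. Two bonds form, C7-C1 and C8-O9. C7-C8 drops to a single bond, and C1-O9 drops to a single bond as well. Placement of the swapped group: directly on C1, a reacting atom, which gains a bond to C7.

Each product is a four-membered ring. Walking round it: C8, C7, C1, O9, and back to C8. C8 keeps its carbonyl oxygen outside the ring, and C7 keeps its chlorine.

The two barriers have the same kind of zero: the separated molecules; the numbers compared are electronic energies at B3LYP-D3(BJ)/def2-SVP; each structure is the one optimised in the gas phase, with the solvent model added by a single-point calculation; two barriers that lie 1.0 kcal/mol or less apart count as too close to call.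

The trifluoromethyl member's barrier stands at 12.1 kcal/mol and the methyl member's at 12.2 kcal/mol in the gas phase: 0.1 kcal/mol apart, and so too close to call.

In a conductor-like polarizable continuum model of acetonitrile one finds a barrier of 13.5 kcal/mol for the trifluoromethyl member and of 10.5 kcal/mol for the methyl member, a gap of 3.0 kcal/mol with the methyl member as the lower.

The change from the gas phase to the conductor-like model of acetonitrile moves the trifluoromethyl member's barrier by +1.4 kcal/mol and the methyl member's by -1.7 kcal/mol: the gap (the methyl member's barrier less the trifluoromethyl member's) goes from +0.1 kcal/mol to -3.0 kcal/mol and so moves by 3.1 kcal/mol.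

Taking the counted pairs of the class together, 455 pairs of 355 reactions, the same change of medium moves a barrier by 0.9 kcal/mol in the median and a pair's gap by 0.7 kcal/mol, sizes without sign; eight of ten gaps move by 1.5 kcal/mol or less; where the gap is called in the gas phase, in 332 pairs, the order holds in the conductor-like model of acetonitrile in 306, turns in 5 and is too close to call in 21; this pair is one of those counted.

As for a further pair of this class, the estimate of the gap in the conductor-like model of acetonitrile is the gap in the gas phase, to within 1.5 kcal/mol in eight cases of ten; the barriers themselves move somewhat further: 0.9 kcal/mol in the median against 0.7 kcal/mol, less than twice as far; the 1.5 kcal/mol comes from the spread of the gaps' moves and says nothing of the error of the continuum model.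

Here the gap moves by 3.1 kcal/mol, which is beyond the allowance of 1.5 kcal/mol; in the gas phase the two are too close to call; in the conductor-like model of acetonitrile the methyl member has the lower barrier.

How often such an estimate holds was counted on some computed cases of the class; for further cases it may hold less often.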